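`CC(C)/[CH:9]=[S+:5]/[O-:4].C[CH:7]=[CH2:3]>>CC(C)[C@H:9]1[S:5][O:4][CH2:3][C@@H:7]1C`

`CC(C)/[CH:9]=[S+:5]/[O-:4].c1coc([CH:7]=[CH2:3])n1>>CC(C)[C@@H:9]1[S:5][O:4][CH2:3][C@H:7]1c1ncco1`

Read from left to right, both reactions drawn here are of one class: each is a 1,3-dipolar cycloaddition of a sulfine (a thiocarbonyl oxide) to an alkene.

Common to the methyl member and the oxazol-2-yl member is the sulfine: C9 carries an isopropyl group and one hydrogen and is doubly bonded to S5, and S5 is bonded to O4, with the positive formal charge drawn on S5 and the negative one on O4. Common to both as well is the alkene unit, C7 doubly bonded to the methylene end C3. In the methyl member the alkene is propene; in the oxazol-2-yl member it is an oxazole ring carrying a vinyl group. Two bonds form, C9-C7 and O4-C3. C9-S5 drops to a single bond, C7-C3 drops to a single bond, and neither reaction as drawn breaks a bond outright. The one group that is changed stands on C7, an atom that gains a bond: a methyl group in the methyl member, and in the oxazol-2-yl member an oxazol-2-yl group, a ring of five atoms holding oxygen and nitrogen and attached through the carbon between them. Each product is a saturated ring of five atoms, S5, O4, C3, C7 and C9, uncharged as drawn, with the isopropyl group on C9 and the changed group on the neighbouring C7.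

One set of geometries, from B3LYP-D3(BJ)/def2-SVP, serves both levels; a barrier means, for both members, the height above the separated molecules; no lower barrier is named where the two lie within 1.0 kcal/mol; every barrier below is an electronic energy in the gas phase. Each member's transition state is the exo one; the endo paths are not compared here.

At B3LYP-D3(BJ)/def2-SVP the calculation gives 11.6 kcal/mol for the methyl member and 6.8 kcal/mol for the oxazol-2-yl member; between the two lies a gap of 4.8 kcal/mol, the oxazol-2-yl member being the lower.

At B3LYP-D3(BJ)/def2-TZVP the barrier is 19.9 kcal/mol for the methyl member and 16.6 kcal/mol for the oxazol-2-yl member; the gap is 3.3 kcal/mol, and the lower barrier is the oxazol-2-yl member's.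

Set against B3LYP-D3(BJ)/def2-SVP, B3LYP-D3(BJ)/def2-TZVP moves the methyl member's barrier by +8.3 kcal/mol and the oxazol-2-yl member's by +9.8 kcal/mol; taken as the oxazol-2-yl member's barrier less the methyl member's, the gap is -4.8 kcal/mol at B3LYP-D3(BJ)/def2-SVP and -3.3 kcal/mol at B3LYP-D3(BJ)/def2-TZVP, a move of 1.5 kcal/mol.

Taking the counted pairs of the class together, 436 pairs of 356 reactions, a single barrier moves by a median of 9.1 kcal/mol, the gap of a pair by a median of 0.9 kcal/mol, signs left aside; eight of ten gaps keep within 1.5 kcal/mol; among the 297 pairs with a called gap at B3LYP-D3(BJ)/def2-SVP the order is the same at B3LYP-D3(BJ)/def2-TZVP for 243, the other way round for none and too close to call for 54; the count holds this pair too.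

Turning to a further pair of the class, the estimate of the gap at B3LYP-D3(BJ)/def2-TZVP is the gap at B3LYP-D3(BJ)/def2-SVP, to within 1.5 kcal/mol in eight cases of ten; a single barrier is another matter: its median move, 9.1 kcal/mol, is at least twice the gap's, 0.9 kcal/mol; what is counted is how the change of level carries through a pair, not the error of either level.

Here the gap moves by 1.5 kcal/mol and so lies within the 1.5 kcal/mol that eight of ten keep; the oxazol-2-yl member has the lower barrier at B3LYP-D3(BJ)/def2-SVP and at B3LYP-D3(BJ)/def2-TZVP alike: the order holds.

How often such an estimate holds was counted on some computed cases of the class; for further cases it may hold less often.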